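For the step `O=c1o[cH:7][cH:8][cH:5][cH:3]1.CNC(=O)[CH:6]=[CH2:2]>>CNC(=O)[C@H:6]1[C@@H:3]2C(=O)O[C@@H:7]([CH:8]=[CH:5]2)[CH2:2]1`, which bonds have to be made and broken, and how high is its barrier?

C3-C6 and C7-C2 have to be made, and no atom parts from a neighbour; C3-C5, C8-C7 and C6-C2 each drop to a single bond, and C5-C8 rises to a double bond. The step drawn here, read from left to right, is a Diels-Alder reaction of a 2-pyrone with an alkene. The pyrone `O=c1[cH:3][cH:5][cH:8][cH:7]o1` is a six-membered ring of one oxygen and five carbons, drawn with double bonds C3-C5 and C8-C7. C7 bears one hydrogen and is bonded to the ring oxygen, and C3 bears one hydrogen and is bonded to the ring's carbonyl carbon. The alkene `[CH2:2]=[CH:6]C(=O)NC` is an acrylamide with a methyl group on nitrogen: C2 is its methylene end, and C6 bears one hydrogen and the amide group. New in the product `CNC(=O)[C@@H:6]1[CH2:2][C@@H:7]2[CH:8]=[CH:5][C@H:3]1C(=O)O2` is a six-membered carbon ring running C3, C6, C2, C7, C8, C5, spanned between C3 and C7 by the carbonyl carbon and the ring oxygen; C3, C6 and C7 each bear one hydrogen, and C2 bears two.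

Counted from the separated molecules: electronic energies, gas phase, geometries from B3LYP-D3(BJ)/def2-SVP throughout. +4.5 kcal/mol: by so much this step's barrier moves from B3LYP-D3(BJ)/def2-SVP, 11.1 kcal/mol, to ωB97M-V/def2-TZVP, 15.6 kcal/mol. Over 180 steps of the class, computed alike, that change has a median of +4.7 kcal/mol; its middle eight tenths run from +3.9 kcal/mol to +6.2 kcal/mol: this step lies inside that span. For a next step computed alike expect the barrier at ωB97M-V/def2-TZVP within 1.5 kcal/mol of its barrier at B3LYP-D3(BJ)/def2-SVP plus the class's median: in the class itself that held for eight of ten or more of the steps. Two distances for this step: 4.5 kcal/mol between its barriers at B3LYP-D3(BJ)/def2-SVP and at ωB97M-V/def2-TZVP as they stand, 0.2 kcal/mol once the median is added (15.8 kcal/mol): the latter is within the allowance. None of the 180 steps counted is this step.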